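Student: My notes give several barriers for `CC(=O)[C:7]#[N+:2][N-:4]C.c1ccc([C:5]#[CH:3])nc1>>CC(=O)[c:7]1[n:2][n:4](C)[c:5](-c2ccccn2)[cH:3]1`, so which number is the barrier?

Tutor: Start with the bonds. Two have to form, C7-C3 and N4-C5, and none is drawn as breaking. C7-N2 and C3-C5 are triple bonds on the left and ring bonds on the right. The new ring has five atoms, C7, N2, N4, C5 and C3, with the acetyl group on C7, the methyl group on N4 and the pyridine ring on C5. As drawn, from left to right, this step is a 1,3-dipolar cycloaddition of a nitrile imine to an alkyne.

All the barriers in your notes belong to one saddle point. Two questions are open: what happens to its height as the kind of energy changes, and from where is that height counted? We need a common ground for the answers. What follows is electronic energy at ωB97M-V/def2-TZVP on geometries from B3LYP-D3(BJ)/def2-SVP in the gas phase, with each barrier counted from the separated molecules, wherever nothing else is named.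

Take the bare number to begin with: the saddle point has a barrier that comes to 5.2 kcal/mol in electronic energy above the separated molecules at ωB97M-V/def2-TZVP//B3LYP-D3(BJ)/def2-SVP in the gas phase. Next on the ladder stands a barrier that comes to 5.5 kcal/mol in electronic energy with zero-point energy above the separated molecules at ωB97M-V/def2-TZVP//B3LYP-D3(BJ)/def2-SVP in the gas phase. Then comes a barrier that comes to 5.5 kcal/mol in enthalpy above the separated molecules at ωB97M-V/def2-TZVP//B3LYP-D3(BJ)/def2-SVP in the gas phase. The step to free energy brings a barrier that comes to 17.5 kcal/mol in free energy (harmonic, 1 atm) above the separated molecules at ωB97M-V/def2-TZVP//B3LYP-D3(BJ)/def2-SVP in the gas phase. A separate treatment of the low modes brings a barrier that comes to 18.9 kcal/mol in free energy (low modes after Grimme, 1 atm) above the separated molecules at ωB97M-V/def2-TZVP//B3LYP-D3(BJ)/def2-SVP in the gas phase.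

One choice is still open for a free energy. A standard state is the reference concentration at which each dissolved species is taken when its free energy is counted. With that reference, the harmonic treatment gives a barrier that comes to 15.6 kcal/mol in free energy (harmonic, 1 M) above the separated molecules at ωB97M-V/def2-TZVP//B3LYP-D3(BJ)/def2-SVP in the gas phase. The low-mode treatment gives a barrier that comes to 17.0 kcal/mol in free energy (low modes after Grimme, 1 M) above the separated molecules at ωB97M-V/def2-TZVP//B3LYP-D3(BJ)/def2-SVP in the gas phase.

Now the starting point. The two partners can meet as a complex, and that minimum at the reactant end of the path is a zero of its own. Counted from there, the saddle point has a barrier that comes to 11.7 kcal/mol in electronic energy above the complex of the two partners at ωB97M-V/def2-TZVP//B3LYP-D3(BJ)/def2-SVP in the gas phase. For free energy, the same zero carries a barrier that comes to 12.1 kcal/mol in free energy (low modes after Grimme, 1 M) above the complex of the two partners at ωB97M-V/def2-TZVP//B3LYP-D3(BJ)/def2-SVP in the gas phase.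

Last, look at where the step leads. The step has a reaction energy of -112.6 kcal/mol in electronic energy between the minima at the two ends of the path at ωB97M-V/def2-TZVP//B3LYP-D3(BJ)/def2-SVP in the gas phase. The path also shows a reaction energy of -108.6 kcal/mol in electronic energy between the minima at the two ends of the path at B3LYP-D3(BJ)/def2-SVP in the gas phase.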